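The bonds to make and break carry their atom labels in the reaction as drawn: `FC(F)(F)[C:5]#[N+:1][O-:4].COC[C:7]#[CH:9]>>COC[c:7]1[c:5](C(F)(F)F)[n:1][o:4][cH:9]1`. The step drawn here, read from left to right, is a 1,3-dipolar cycloaddition of a nitrile oxide to an alkyne. The bonds to make are C5-C7 and O4-C9, and no bond is broken outright. Two molecules stand on the left. One is the nitrile oxide, a chain of C5, N1 and O4: C5 is triple-bonded to N1, N1 carries a formal plus charge, O4 carries a formal minus charge, and the trifluoromethyl group is bonded to C5. The other is an alkyne, a methyl propargyl ether, with C7 triple-bonded to C9. C9 is the end of the chain and bears one hydrogen, while C7 bears a methoxymethyl group. One molecule stands on the right: an isoxazole, a five-membered ring of C5, N1, O4, C9 and C7 with no formal charges. The new bond C5-C7 joins the ring carbon bearing the trifluoromethyl group to the ring carbon bearing the methoxymethyl group. The new bond O4-C9 joins the oxygen to the ring carbon bearing the hydrogen. C5-N1 and C7-C9, triple on the left, are ring bonds on the right. A reaction energy is the difference between the separate, relaxed molecules of the two sides; one set of geometries, optimised at B3LYP-D3(BJ)/def2-SVP, serves both levels; all energies are electronic energies in the gas phase. This step's reaction energy is -87.9 kcal/mol at B3LYP-D3(BJ)/def2-SVP and -91.3 kcal/mol at ωB97M-V/def2-TZVP: a shift of -3.4 kcal/mol. Among the 231 steps counted for this class, the shift has a median of -3.5 kcal/mol, eight of ten from -4.5 kcal/mol to -2.6 kcal/mol; this step, one of those counted, lies inside that span. On a further step of the class, its reaction energy at B3LYP-D3(BJ)/def2-SVP less 3.5 kcal/mol stands for the one at ωB97M-V/def2-TZVP; 1.0 kcal/mol is the margin, that span's farthest reach from its median; it is the shift's spread that the margin measures: how near either level comes to the true value is another matter. On this step: -87.9 kcal/mol less 3.5 kcal/mol gives -91.4 kcal/mol; at ωB97M-V/def2-TZVP the calculation gives -91.3 kcal/mol, 0.1 kcal/mol away, inside the margin.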